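Start with what is drawn in `CO[C:8]([O:1][C@H:6](C(F)(F)F)[CH:5]=[CH2:3])=[CH2:7]`. O1 links two pieces. On one side it is bonded to C8, which also carries a methoxy group and a double bond to the methylene C7. On the other side it is bonded to C6, which bears the trifluoromethyl group and the vinyl unit made of C5 and C3. In the product `CO[C:8](=[O:1])[CH2:7][CH2:3]/[CH:5]=[CH:6]/C(F)(F)F` the bond C7-C3 forms and the bond O1-C6 breaks. C8-O1 rises to a double bond and C6-C5 rises to a double bond. C7-C8 drops to a single bond and C5-C3 drops to a single bond. The reacting atoms make a ring of six atoms at the transition state, in a chair shape.

From the structures alone, the forecaster reasoned that the methoxy group on C8 should feed electron density into the neighbouring double bond and so should ease bond formation at C7. It reasoned that the trifluoromethyl group on C6 would resist positive character left on the allyl part by the breaking carbon-oxygen bond. The two effects were expected to cancel in part, which should leave a barrier somewhat under that of an unsubstituted case. For the reaction energy, the forecaster argued that gaining an ester carbonyl should release energy, and it thought that the lost conjugation of the starting enol ether would take part of this back.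

How high is the climb? A word on conventions comes before any energy: what follows is electronic energy at ωB97M-V/def2-TZVP on geometries from B3LYP-D3(BJ)/def2-SVP in the gas phase wherever nothing else is named, with each barrier counted from the reactant at its lowest located minimum. The saddle point then stands at a barrier of 24.5 kcal/mol in electronic energy above the reactant at its lowest located minimum at ωB97M-V/def2-TZVP//B3LYP-D3(BJ)/def2-SVP in the gas phase. On the height of that climb, the blind forecast of 26.0 kcal/mol for the barrier in electronic energy above the reactant at its lowest located minimum at ωB97M-V/def2-TZVP//B3LYP-D3(BJ)/def2-SVP in the gas phase was 1.5 kcal/mol too high, which counts as a hit. Across the whole step the calculation finds a reaction energy of -38.7 kcal/mol in electronic energy between the separate, relaxed molecules of the two sides at ωB97M-V/def2-TZVP//B3LYP-D3(BJ)/def2-SVP in the gas phase. The blind forecast of -22.0 kcal/mol for the reaction energy in electronic energy between the separate, relaxed molecules of the two sides at ωB97M-V/def2-TZVP//B3LYP-D3(BJ)/def2-SVP in the gas phase was 16.7 kcal/mol too high.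

The same saddle point can be quoted from another starting point. Counting from the end of the path gives a barrier of 22.3 kcal/mol in electronic energy above the minimum at the reactant end of the path at ωB97M-V/def2-TZVP//B3LYP-D3(BJ)/def2-SVP in the gas phase.

Next comes the choice of method on unchanged geometries: keeping the structures of the saddle point and of the minima on both sides as B3LYP-D3(BJ)/def2-SVP gave them, the barrier in electronic energy above the reactant at its lowest located minimum in the gas phase is 19.4 kcal/mol at B3LYP-D3(BJ)/def2-SVP, 17.4 kcal/mol at B3LYP-D3(BJ)/6-31G(d), 21.4 kcal/mol at PBE0-D3(BJ)/def2-SVP, 20.6 kcal/mol at PBE0-D3(BJ)/def2-TZVP and 24.5 kcal/mol at ωB97M-V/def2-TZVP. Against the geometry's own method, set against B3LYP-D3(BJ)/def2-SVP, PBE0-D3(BJ)/def2-SVP//B3LYP-D3(BJ)/def2-SVP raises the barrier, counted from the reactant at its lowest located minimum, by 2.0 kcal/mol, both in electronic energy in the gas phase. With the other small basis, set against B3LYP-D3(BJ)/def2-SVP, B3LYP-D3(BJ)/6-31G(d)//B3LYP-D3(BJ)/def2-SVP lowers the barrier, counted from the reactant at its lowest located minimum, by 1.9 kcal/mol, both in electronic energy in the gas phase.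

Solvent models are the remaining variation. For the polar medium, going from the gas phase to the SMD (solvation model based on density) continuum model of acetonitrile at B3LYP-D3(BJ)/def2-SVP, in electronic energy, moves the barrier, counted from the reactant at its lowest located minimum, by 0.5 kcal/mol, which counts as about the same. For the other medium, going from the gas phase to the SMD (solvation model based on density) continuum model of toluene at B3LYP-D3(BJ)/def2-SVP, in electronic energy, moves the barrier, counted from the reactant at its lowest located minimum, by 0.5 kcal/mol, which counts as about the same.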